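`C[C@:6]1(c2cc(F)cc(F)c2)[CH2:7][CH:4]=[N:1]1>>C/[C:6](c1cc(F)cc(F)c1)=[N:1]\[CH:4]=[CH2:7]`

`CC(=O)O[C@:6]1(C)[CH2:7][CH:4]=[N:1]1>>CC(=O)O/[C:6](C)=[N:1]/[CH:4]=[CH2:7]`

Each of the two reactions drawn here, read from left to right, is a four-electron ring opening of a 1-azetine.

Both reactions start from a four-membered ring of one nitrogen and three carbons, with one double bond in the ring. The ring runs from N1 to C4, on to the methylene carbon C7, then to C6 and back to N1, and the double bond lies between N1 and C4. C6 carries no hydrogen: beside its two ring bonds it bears a methyl group and one other group. In each reaction the C7-C6 bond breaks and the ring opens. No new bond forms between atoms that are unbonded in the reactant. C7-C4 rises to a double bond, N1-C6 rises to a double bond, and C4-N1 drops to a single bond. The one group changed is that other group on C6. In the 3,5-difluorophenyl member it is a benzene ring with two fluorine atoms, attached through a ring carbon; in the acetoxy member it is an acetate unit, attached through its single-bonded oxygen. In both members the group stands directly on C6, one end of the breaking bond. Each product is an open-chain azadiene: C7 is a terminal methylene carbon doubly bonded to C4, C4 is singly bonded to N1, and N1 is doubly bonded to C6, which keeps the methyl group and the changed group.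

Each structure is the one optimised at B3LYP-D3(BJ)/def2-SVP, whatever the level of its energy; for either member a barrier is the height above the reactant at its lowest located minimum; electronic energy and the gas phase hold for every barrier here; a gap is called only where it is larger than 1.0 kcal/mol.

At B3LYP-D3(BJ)/def2-SVP the calculation gives 31.2 kcal/mol for the 3,5-difluorophenyl member and 28.8 kcal/mol for the acetoxy member: the two lie 2.4 kcal/mol apart, and the acetoxy member has the lower barrier.

The 3,5-difluorophenyl member's barrier stands at 29.8 kcal/mol and the acetoxy member's at 28.5 kcal/mol at B3LYP-D3(BJ)/def2-TZVP; the acetoxy member's is the lower by 1.3 kcal/mol.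

With the change of level the 3,5-difluorophenyl member's barrier moves by -1.4 kcal/mol and the acetoxy member's by -0.3 kcal/mol; taken as the acetoxy member's barrier less the 3,5-difluorophenyl member's, the gap is -2.4 kcal/mol at B3LYP-D3(BJ)/def2-SVP and -1.3 kcal/mol at B3LYP-D3(BJ)/def2-TZVP, a move of 1.1 kcal/mol.

For the 399 pairs counted in this class, which 336 reactions make up, the same change of level moves a barrier by 1.3 kcal/mol in the median and a pair's gap by 0.3 kcal/mol, sizes without sign; eight of ten gaps move by 1.0 kcal/mol or less; where the gap is called at B3LYP-D3(BJ)/def2-SVP, in 266 pairs, the order holds at B3LYP-D3(BJ)/def2-TZVP in 243, turns in none and is too close to call in 23; this pair is among those counted.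

Turning to a further pair of the class, the gap at B3LYP-D3(BJ)/def2-TZVP is usually found within 1.0 kcal/mol of the gap at B3LYP-D3(BJ)/def2-SVP; a barrier by itself moves by 1.3 kcal/mol in the median, at least twice as far as a gap (0.3 kcal/mol); none of these numbers says how accurate either level is.

Worked on this pair: a move of 1.1 kcal/mol, beyond the 1.0 kcal/mol that eight of ten keep; and the order stands: the lower barrier is the acetoxy member's at B3LYP-D3(BJ)/def2-SVP and at B3LYP-D3(BJ)/def2-TZVP.

How often such an estimate holds was counted on some computed cases of the class; for further cases it may hold less often.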